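The bonds to be made in `FC(F)(F)/[CH:3]=[CH:4]/COC/[CH:1]=[CH:2]/[C:8](Cl)=[CH2:6]>>FC(F)(F)[C@@H:3]1[CH2:6][C:8](Cl)=[CH:2][C@H:1]2COC[C@H:4]21` are C6-C3 and C1-C4, and no bond is broken outright. As drawn, from left to right, this step is an intramolecular Diels-Alder reaction. The reactant holds three carbon-carbon double bonds: C6-C8 and C2-C1 lie in a four-carbon run whose ends are C6 and C1, and C3-C4 lies at the far side of an ether link. That link, two methylene groups around one oxygen atom, already joins C1 to C4. C6 is a methylene end, C8 carries the chlorine atom, and C3 carries the trifluoromethyl group; each substituent stays on its carbon in the product. As the new bonds close, C6-C8, C2-C1 and C3-C4 each drop to a single bond, and C8-C2 rises to a double bond. The product holds a six-membered all-carbon ring fused to a five-membered ring that contains the oxygen atom. At the saddle point the ring fusion is cis.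

How high is that saddle point, from which minimum is its height counted, and how far does the number move with the level of theory? To fix terms, here the level is ωB97M-V/def2-TZVP//B3LYP-D3(BJ)/def2-SVP in the gas phase, energies are told in electronic energy and a barrier is measured from the reactant at its lowest located minimum, save where something else is named. The calculation assigns the step a 25.9 kcal/mol barrier in electronic energy above the reactant at its lowest located minimum at ωB97M-V/def2-TZVP//B3LYP-D3(BJ)/def2-SVP in the gas phase. The reactant is one molecule, with no two partners to separate, yet the count still has a second possible zero. The minimum at the reactant end of the path is a starting point of its own. Counted from there, the same saddle point carries a 22.5 kcal/mol barrier in electronic energy above the minimum at the reactant end of the path at ωB97M-V/def2-TZVP//B3LYP-D3(BJ)/def2-SVP in the gas phase.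

The level of theory comes next, with the geometries held fixed. One set of structures, the saddle point and the minima on both sides as optimised at B3LYP-D3(BJ)/def2-SVP, gives a barrier in electronic energy above the reactant at its lowest located minimum in the gas phase of 20.7 kcal/mol at B3LYP-D3(BJ)/def2-SVP, 21.7 kcal/mol at M06-2X/6-31G(d), 24.2 kcal/mol at ωB97X-D/def2-SVP and 25.9 kcal/mol at ωB97M-V/def2-TZVP. How does each value stand against the level that produced the geometries? For one pair, going from B3LYP-D3(BJ)/def2-SVP to M06-2X/6-31G(d)//B3LYP-D3(BJ)/def2-SVP, in electronic energy in the gas phase, moves the barrier, counted from the reactant at its lowest located minimum, by 1.0 kcal/mol: the two values count as about the same. For another, going from B3LYP-D3(BJ)/def2-SVP to ωB97X-D/def2-SVP//B3LYP-D3(BJ)/def2-SVP, in electronic energy in the gas phase, raises the barrier, counted from the reactant at its lowest located minimum, by 3.5 kcal/mol.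

Where does the step lead? The step has a reaction energy that comes to -42.2 kcal/mol in electronic energy between the minima at the two ends of the path at B3LYP-D3(BJ)/def2-SVP in the gas phase. It also has a reaction energy that comes to -45.3 kcal/mol in electronic energy between the minima at the two ends of the path at ωB97M-V/def2-TZVP//B3LYP-D3(BJ)/def2-SVP in the gas phase.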